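`O=C(c1ccc([C:5]#[N+:2][S-:8])cc1)C(F)(F)F.Cl[C:9]#[CH:1]`

Reading the drawing: C5 carries a para-substituted benzene ring, and the opposite ring position holds the trifluoroacetyl group. C5 is triple-bonded to N2, which has the formal plus charge, and S8 sits on N2 with the formal minus. In the partner, C9 carries the chlorine and C1 carries one hydrogen, with a triple bond between them. The full step: `O=C(c1ccc([C:5]#[N+:2][S-:8])cc1)C(F)(F)F.Cl[C:9]#[CH:1]>>O=C(c1ccc(-[c:5]2[n:2][s:8][c:9](Cl)[cH:1]2)cc1)C(F)(F)F`.

The step drawn here, read from left to right, is a 1,3-dipolar cycloaddition of a nitrile sulfide to an alkyne.

Two bonds form: C5-C1 and S8-C9. The product holds a five-membered ring made of sulfur, nitrogen and three carbons.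

The forecaster reasoned that nitrile sulfides would be very reactive dipoles with a weak nitrogen-sulfur bond. It thought that the trifluoroacetyl group would pull electron density out of the dipole. The alkyne was thought to be electron poor as well, and the forecaster judged that pairing to be imperfectly matched. That mismatch should push the barrier up, while the reactive dipole should hold it back. For the reaction energy, the forecaster reasoned that two pi bonds would be traded for two sigma bonds. It reasoned that the new aromatic ring would add stabilization and that the starting dipole would be a weakly bound, high-energy species.

Time for energies: the level is ωB97M-V/def2-TZVP//B3LYP-D3(BJ)/def2-SVP in the gas phase and the energies are given in electronic energy, unless something else is named; a barrier is counted from the separated molecules. For the bare saddle point, the calculation gives a 12.1 kcal/mol barrier in electronic energy above the separated molecules at ωB97M-V/def2-TZVP//B3LYP-D3(BJ)/def2-SVP in the gas phase. The blind forecast of 11.0 kcal/mol for the barrier in electronic energy above the separated molecules at ωB97M-V/def2-TZVP//B3LYP-D3(BJ)/def2-SVP in the gas phase was 1.1 kcal/mol too low, which counts as a hit.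

Now the kinds of energy, one at a time. Zero-point energy comes in with a 12.4 kcal/mol barrier in electronic energy with zero-point energy above the separated molecules at ωB97M-V/def2-TZVP//B3LYP-D3(BJ)/def2-SVP in the gas phase. Enthalpy gives a 12.1 kcal/mol barrier in enthalpy above the separated molecules at ωB97M-V/def2-TZVP//B3LYP-D3(BJ)/def2-SVP in the gas phase. The free energy opens with a 22.9 kcal/mol barrier in free energy (harmonic, 1 atm) above the separated molecules at ωB97M-V/def2-TZVP//B3LYP-D3(BJ)/def2-SVP in the gas phase. The low-mode treatment brings a 23.7 kcal/mol barrier in free energy (low modes after Grimme, 1 atm) above the separated molecules at ωB97M-V/def2-TZVP//B3LYP-D3(BJ)/def2-SVP in the gas phase.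

The standard state says at which concentration every species is taken, and for dissolved molecules that means a fixed molarity in place of a fixed gas pressure. On that footing the harmonic route comes to a 21.0 kcal/mol barrier in free energy (harmonic, 1 M) above the separated molecules at ωB97M-V/def2-TZVP//B3LYP-D3(BJ)/def2-SVP in the gas phase. The low-mode route lands on a 21.8 kcal/mol barrier in free energy (low modes after Grimme, 1 M) above the separated molecules at ωB97M-V/def2-TZVP//B3LYP-D3(BJ)/def2-SVP in the gas phase.

Same geometries, other functionals: the barrier in electronic energy above the separated molecules in the gas phase, always with the saddle point and the minima on both sides as optimised at B3LYP-D3(BJ)/def2-SVP, comes to 8.5 kcal/mol at B3LYP-D3(BJ)/def2-SVP, 12.3 kcal/mol at M06-2X/6-31G(d), 9.8 kcal/mol at PBE0-D3(BJ)/def2-TZVP, 12.3 kcal/mol at ωB97X-D/def2-SVP and 12.1 kcal/mol at ωB97M-V/def2-TZVP. Shift by shift, going from B3LYP-D3(BJ)/def2-SVP to M06-2X/6-31G(d)//B3LYP-D3(BJ)/def2-SVP, in electronic energy in the gas phase, raises the barrier, counted from the separated molecules, by 3.8 kcal/mol. Then, going from B3LYP-D3(BJ)/def2-SVP to PBE0-D3(BJ)/def2-TZVP//B3LYP-D3(BJ)/def2-SVP, in electronic energy in the gas phase, raises the barrier, counted from the separated molecules, by 1.3 kcal/mol. And going from B3LYP-D3(BJ)/def2-SVP to ωB97X-D/def2-SVP//B3LYP-D3(BJ)/def2-SVP, in electronic energy in the gas phase, raises the barrier, counted from the separated molecules, by 3.8 kcal/mol.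

Continuum solvent goes last in these notes. Going from the gas phase to a conductor-like polarizable continuum model of acetonitrile at B3LYP-D3(BJ)/def2-SVP, in electronic energy, raises the barrier, counted from the separated molecules, by 1.9 kcal/mol, and going from the gas phase to the SMD (solvation model based on density) continuum model of acetonitrile at B3LYP-D3(BJ)/def2-SVP, in electronic energy, raises the barrier, counted from the separated molecules, by 1.5 kcal/mol. Going from the gas phase to a conductor-like polarizable continuum model of toluene at B3LYP-D3(BJ)/def2-SVP, in electronic energy, moves the barrier, counted from the separated molecules, by 1.0 kcal/mol, which counts as about the same, and going from the gas phase to the SMD (solvation model based on density) continuum model of toluene at B3LYP-D3(BJ)/def2-SVP, in electronic energy, raises the barrier, counted from the separated molecules, by 1.3 kcal/mol.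

Where does the step lead? The path ends with a -88.7 kcal/mol reaction energy in electronic energy between the minima at the two ends of the path at ωB97M-V/def2-TZVP//B3LYP-D3(BJ)/def2-SVP in the gas phase. The geometry's own level has a -78.9 kcal/mol reaction energy in electronic energy between the minima at the two ends of the path at B3LYP-D3(BJ)/def2-SVP in the gas phase. The free molecules show a -92.6 kcal/mol reaction energy in electronic energy between the separate, relaxed molecules of the two sides at ωB97M-V/def2-TZVP//B3LYP-D3(BJ)/def2-SVP in the gas phase. The blind forecast of -72.0 kcal/mol for the reaction energy in electronic energy between the separate, relaxed molecules of the two sides at ωB97M-V/def2-TZVP//B3LYP-D3(BJ)/def2-SVP in the gas phase was 20.6 kcal/mol too high.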